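Let us start with what you can read straight off the drawing of `[H]/N=[C:3]1\[C:9](=N/[H])[CH:4](C)[CH2:8]1`. It is a ring of four carbons. C3 and C9 sit side by side, and each carries an imine nitrogen with its hydrogen. C4 is a methine that bears a methyl group, and C8 is a plain methylene. What has to happen? C4-C9 breaks and C8-C3 breaks, so the ring falls into two fragments: `C[CH:4]=[CH2:8]` from the C4 and C8 side and `N=[C:3]=[C:9]=N` from the C3 and C9 side. In the drawn products C4-C8 rises to a double bond, and C3-C9 rises to a double bond as well. The four reacting atoms are the four ring atoms themselves.

Now, what would you guess with no computer at hand? A forecaster who saw only the structures reasoned that cutting two ring bonds evenly should be unfavourable, so one bond would stretch while the other waits. The forecaster argued that opening C4-C9 would leave a radical centre on the methyl-bearing carbon, whereas opening C8-C3 would leave one on the unsubstituted methylene. It therefore expected C4-C9 to change before C8-C3, with the path running in two stages through a single transition state. The forecaster judged that the long stretch of one bond should make up the geometric change, and that the transition state would be central. It also expected the ring and the imine groups to help the developing radical centres, so that the barrier should be moderate.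

Before you walk the path, two conventions. On the energies, what follows is electronic energy at B3LYP-D3(BJ)/def2-SVP in the gas phase wherever nothing else is named, with each barrier counted from the minimum at the reactant end of the path. On the bonds, the bond orders are of Wiberg's kind, in the IAO basis.

Look at the two breaking bonds on the way up and compare their lengths for yourself: 26% into the stretch of the path in which the bonds change, the electronic energy at B3LYP-D3(BJ)/def2-SVP in the gas phase stands at 40.4 kcal/mol above the minimum at the reactant end of the path; C4-C9 is 1.99 Å long (bond order 0.68), C8-C3 is 1.67 Å long (0.87).

Where is the top? The calculation puts it like this: the transition state comes at 64% of the stretch of the path in which the bonds change. The calculation gives a barrier of 69.3 kcal/mol in electronic energy above the minimum at the reactant end of the path at B3LYP-D3(BJ)/def2-SVP in the gas phase. On the same geometries it gives a barrier of 75.2 kcal/mol in electronic energy above the minimum at the reactant end of the path at ωB97M-V/def2-TZVP//B3LYP-D3(BJ)/def2-SVP in the gas phase.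

Next, look just beyond the top and ask what is left of the ring bonds there: 74% into the stretch of the path in which the bonds change, the electronic energy at B3LYP-D3(BJ)/def2-SVP in the gas phase stands at 67.5 kcal/mol above the minimum at the reactant end of the path; C4-C9 is 2.42 Å long (bond order 0.14), C8-C3 is 2.21 Å long (0.22).

How do the two bonds pace themselves? According to the calculation, C4-C9 reaches half of its change at 44% of the stretch of the path in which the bonds change. For its partner, C8-C3 reaches half of its change at 56% of that stretch.

Now you can take the guesses one at a time. On the sequence: the blind forecast that C4-C9 would change before C8-C3 along the path has the numbers leaning in its favour: they put C4-C9 ahead, though not by enough on every measure for a firm call. On the shape of the path: the forecast that the path would run in two stages does not hold: along the path the bonds change in one stage. On the place of the top: the forecast that the transition state would be central does not hold: judged by how far the bond changes have come, the transition state is late. And on its height: the blind forecast of 44.0 kcal/mol for the barrier in electronic energy above the minimum at the reactant end of the path at B3LYP-D3(BJ)/def2-SVP in the gas phase came out 25.3 kcal/mol too low.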